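`C[C:6](C)=[CH2:7].Clc1ccc([C:10](=[O:5])[O:9][OH:3])cc1>>C[C:6]1(C)[CH2:7][O:3]1.Clc1ccc([C:10]([OH:5])=[O:9])cc1`

`C[C:6]([N+](=O)[O-])=[CH2:7].Clc1ccc([C:10](=[O:5])[O:9][OH:3])cc1>>C[C@:6]1([N+](=O)[O-])[CH2:7][O:3]1.Clc1ccc([C:10]([OH:5])=[O:9])cc1`

The two reactions drawn here belong to one class: read from left to right, each is an epoxidation of an alkene by a peracid (the Prilezhaev reaction).

One group separates the two alkenes: on C6, the methyl member has a methyl group where the nitro member has a nitro group. The other group on C6 is a methyl group in both, and C7 is a methylene end in both, joined to C6 by the double bond. The changed group is attached directly to C6, through carbon in the methyl member and through nitrogen in the nitro member, and C6 is a reacting atom that takes on a new bond. The oxidant is the same peracid in both members, with a chlorine on its benzene ring para to the carbon C10. C10 bears the carbonyl oxygen O5 and the single-bonded O9; O9 is joined to O3, and O3 holds H3.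

The same bonds change in both members. C7-O3 and C6-O3 form, so O3 bridges the two alkene carbons. H3-O5 forms. O3-H3 and O3-O9 break. C7-C6 drops to a single bond, C10-O5 drops to a single bond, and O9-C10 rises to a double bond. The products are an epoxide, a three-membered ring of C6, C7 and O3, and the chlorinated benzoic acid, with the former H3 on O5 and O9 as its carbonyl oxygen. The epoxide keeps both groups on C6; in the nitro member that carbon is a stereocentre, drawn as one mirror form.

Every barrier below is an electronic energy in the gas phase; both levels use one set of geometries, optimised at B3LYP-D3(BJ)/def2-SVP; for either member a barrier is the height above the separated molecules; which barrier is the lower is said only for gaps over 1.0 kcal/mol.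

The methyl member comes to a barrier of 23.9 kcal/mol at M06-2X/def2-TZVP, the nitro member to one of 31.6 kcal/mol, a gap of 7.7 kcal/mol with the methyl member as the lower.

At ωB97M-V/def2-TZVP one finds a barrier of 19.8 kcal/mol for the methyl member and of 27.7 kcal/mol for the nitro member: the methyl member has the lower barrier, by 7.9 kcal/mol.

With the change of level the methyl member's barrier moves by -4.1 kcal/mol and the nitro member's by -3.9 kcal/mol: the gap (the nitro member's barrier less the methyl member's) goes from +7.7 kcal/mol to +7.9 kcal/mol and so moves by 0.2 kcal/mol.

For the 570 pairs counted in this class, which 412 reactions make up, the same change of level moves a barrier by 4.1 kcal/mol in the median and a pair's gap by 0.2 kcal/mol, sizes without sign; eight of ten gaps move by 0.5 kcal/mol or less; of the 443 pairs whose gap is called at M06-2X/def2-TZVP, the order at ωB97M-V/def2-TZVP is the same in 422, the reverse in none and too close to call in 21; the count takes in this pair too.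

With a further pair of the class in view, the gap at ωB97M-V/def2-TZVP is usually found within 0.5 kcal/mol of the gap at M06-2X/def2-TZVP; a single barrier is another matter: its median move, 4.1 kcal/mol, is at least twice the gap's, 0.2 kcal/mol; the 0.5 kcal/mol comes from the spread of the gaps' moves and says nothing of the error of either level.

With 0.2 kcal/mol, the move of this pair's gap lies within the allowance of 0.5 kcal/mol; and the order stands: the lower barrier is the methyl member's at M06-2X/def2-TZVP and at ωB97M-V/def2-TZVP.

How often such an estimate holds was counted on some computed cases of the class; for further cases it may hold less often.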